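Which bonds have to be made and broken when `C[N+:9](C)(C)[N-:3][C:4](=[O:1])[CH2:7]c1cc(F)cc(F)c1>>C[N:9](C)C.Fc1cc(F)cc([CH2:7][N:3]=[C:4]=[O:1])c1` runs from left to right?

C7-N3 has to form, while C7-C4 and N3-N9 have to break, all three in the same step.

As drawn, from left to right, this step is a Curtius-type rearrangement of an N-acyl aminimide, the carbon group passing from the acyl carbon to nitrogen as the tertiary amine leaves.

Take the reactant one atom at a time. N9 carries three methyl groups and a formal positive charge, and its fourth neighbour is N3. N3 carries the formal negative charge and has two neighbours, N9 and the acyl carbon C4. C4 is double-bonded to O1 and singly bonded to C7. C7 is a methylene carbon with two hydrogens, joined to C4 on one side and to a benzene ring on the other. That ring holds two fluorine atoms, each meta to the ring carbon that bears C7. The molecule as a whole is neutral, with its two opposite formal charges on neighbouring nitrogen atoms.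

Now the two products. Once N3-N9 breaks, N9 stands in trimethylamine, a neutral molecule in which this nitrogen bears its three methyl groups and no formal charge. The other product is an isocyanate. In it, C7 bears N3 through a new single bond, C4-N3 rises to a double bond, and C4 has two neighbours, N3 and O1, with a double bond to each. Neither product carries a formal charge.

Both barriers count from the reactant at its lowest located minimum, at B3LYP-D3(BJ)/def2-SVP, with geometries and harmonic frequencies of that level, as an ideal gas at 298.15 K and 1 atm; in this class one molecule passes through the saddle point.

Three terms lead from the electronic barrier to the free energy of activation: zero-point energy, thermal enthalpy, and minus the temperature times the entropy, each as a change.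

A barrier of 26.9 kcal/mol in free energy stands beside this step's electronic barrier of 32.3 kcal/mol: the correction is -5.4 kcal/mol.

The median of the corrections over 33 counted steps of this class is -5.8 kcal/mol; between -6.1 kcal/mol and -5.3 kcal/mol lie four of five; the step told here lies inside that range.

To estimate a further step of this class, take 5.8 kcal/mol off its electronic barrier and expect to be within 0.5 kcal/mol, as for at least four in five counted steps.

Here: 32.3 kcal/mol less 5.8 kcal/mol leaves 26.5 kcal/mol, against 26.9 kcal/mol computed: 0.4 kcal/mol apart, inside the margin.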